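`COC[N:8]=[N+:7]=[N-:6].C[C:2]([N+](=O)[O-])=[CH2:9]`

On the azide, the substituted nitrogen N8 carries a methoxymethyl group: a methylene carbon joined to N8 on one side and to the oxygen of a methoxy group on the other. N8 is linked through the central nitrogen N7 to the terminal nitrogen N6, which has no substituent. On the alkene, C2 carries a methyl group and a nitro group, the latter bound through its nitrogen, and C9 is an unsubstituted methylene end with two hydrogens. The two molecules are `COC[N:8]=[N+:7]=[N-:6]` and `C[C:2]([N+](=O)[O-])=[CH2:9]`. The reacting atoms are N8 and N6 at the two ends of the azide chain, and C2 and C9 at the two ends of the alkene double bond. N8-C2 forms between the substituted nitrogen and the substituted carbon, and N6-C9 forms between the terminal nitrogen and the methylene end. In the same step, N8-N7 drops to a single bond and C2-C9 drops to a single bond. As drawn, a double bond joins N7 and N6 on both sides of the arrow. The product is `COC[N:8]1[N:7]=[N:6][CH2:9][C@:2]1(C)[N+](=O)[O-]`, a ring of five atoms that runs N8, N7, N6, C9, C2 and back to N8, with three adjacent nitrogens and two adjacent carbons. The methoxymethyl group stays on N8, which is now a ring nitrogen bonded to N7, C2 and the group's methylene carbon. C2 is a ring carbon that keeps its methyl group and its nitro group. Its four neighbours are N8, C9, the methyl carbon and the nitro nitrogen, and the product is drawn with a defined configuration at this centre. C9 is a ring methylene between C2 and N6. The methoxy oxygen and the nitro group both lie outside the ring. 47 reactions that we have computed ourselves make up a card of this reaction's class: each, as drawn, a 1,3-dipolar cycloaddition of an azide to an alkene, each with a path that joins its two ends; all of them are computed here along the path that bonds the substituted carbon of the alkene to the substituted nitrogen of the azide, and pair an azide with a 1,1-disubstituted alkene. The level is ωB97M-V/def2-TZVP//B3LYP-D3(BJ)/def2-SVP in the gas phase, the energies are electronic, and a barrier counts from the separated molecules. From 16.1 kcal/mol to 21.1 kcal/mol run the middle eight tenths of the card's barriers; the median of all is 18.1 kcal/mol. With each member left out in turn, the median of the others misses its barrier by 2.1 kcal/mol on the mean and comes within two kcal/mol for 57% of them. For this reaction the estimate, the median of the other members, is 18.3 kcal/mol. The barrier from the calculation itself is 17.9 kcal/mol. Among the card's barriers this one lies inside the span that holds eight of ten. At 0.4 kcal/mol too high, the estimate's miss is smaller than the card's mean error of 2.1 kcal/mol. At the saddle point, N8-C2: between 2.15 Å and 2.27 Å in eight of ten of the card's reactions, 2.20 Å by the card's estimate, 2.14 Å in the calculation; N6-C9: between 1.99 Å and 2.12 Å in eight of ten of the card's reactions, 2.06 Å by the card's estimate, 2.03 Å in the calculation. Judged by how far the bond changes have come, the transition state is early.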